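At the reactant end of the path stands `C=[C:8]=[C:6]([C:3](=C)C)[NH2:2]`, with every bond still as drawn. C6 carries three substituents: the amino nitrogen N2, the allene carbon C8, and C3, which is the inner carbon of an isopropenyl group. C8 is the middle carbon of the allene, doubly bonded to C6 on one side and to a terminal methylene carbon on the other. In the product, `C=[C:8]([C-:6]=[NH2+:2])[C:3](=C)C`, the isopropenyl group is attached to C8. The whole change is written as `C=[C:8]=[C:6]([C:3](=C)C)[NH2:2]>>C=[C:8]([C-:6]=[NH2+:2])[C:3](=C)C`. The new bond C3-C8 forms. The old bond C6-C3 breaks. In the drawn structures C6-C8 drops to a single bond, while C6-N2 rises to a double bond, leaving a formal negative charge on C6 and a formal positive charge on N2. The migrating carbon C3 moves from one carbon to its direct neighbour, so C3, C6 and C8 make up a three-membered ring at the transition state, and the bond C6-N2 lies outside that ring.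

Several things are open. How high is the top of the path? Where in the course of the bond changes does it lie? How far has C3 moved at a given point, and does the path pass through an intermediate on the way?

Two conventions are needed for what comes next. For the description of bonding, the charges are IAO charges and the bond orders are of Wiberg's kind, in the IAO basis. For the energies, what follows is electronic energy at B3LYP-D3(BJ)/def2-SVP in the gas phase wherever nothing else is named, with each barrier counted from the minimum at the reactant end of the path.

The place to look in the molecule is the triangle of C3, C6 and C8, and in it the two edges that meet at C3. On the reactant side of the summit, at 26% of the stretch of the path in which the bonds change the electronic energy at B3LYP-D3(BJ)/def2-SVP in the gas phase is 48.6 kcal/mol above the minimum at the reactant end of the path, with C3-C8 at 1.91 Å (bond order 0.29), C6-C3 at 1.60 Å (0.82).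

The next question is where the summit itself stands. According to the calculation, the transition state comes at 42% of the stretch of the path in which the bonds change. By a second measure, judged by how far the bond changes have come, the transition state is central. As to the two edges of the triangle, C3-C8 is half changed at 40% of the stretch of the path in which the bonds change, and C6-C3 is half changed at 47% of that stretch. On the matter of an intermediate, the path runs in one stage.

The height of the summit comes out as a barrier of 57.2 kcal/mol in electronic energy above the minimum at the reactant end of the path at B3LYP-D3(BJ)/def2-SVP in the gas phase. A single-point energy on the same geometries yields a barrier of 59.1 kcal/mol in electronic energy above the minimum at the reactant end of the path at ωB97M-V/def2-TZVP//B3LYP-D3(BJ)/def2-SVP in the gas phase.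

Beyond the summit the same two edges remain the thing to watch, now with C3 on the side of C8. What is left of the old attachment to C6, and what is the energy there? In the computed path, at 74% of the stretch of the path in which the bonds change the electronic energy at B3LYP-D3(BJ)/def2-SVP in the gas phase is 34.3 kcal/mol above the minimum at the reactant end of the path, with C3-C8 at 1.54 Å (bond order 0.90), C6-C3 at 2.10 Å (0.13).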